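`[c:6]1([c:2](ccc[cH:11]1)C(F)([F:3])F)-[c:8]1[cH:9]ncn[c:5]1-[c:4]1occ[cH:1]1`

The part that moves is the bond C6-C8 in this molecule: `[c:6]1([c:2](ccc[cH:11]1)C(F)([F:3])F)-[c:8]1[cH:9]ncn[c:5]1-[c:4]1occ[cH:1]1`. Follow the drawing with your finger: from C6 in the benzene ring you cross to C8 in the pyrimidine ring, and from the neighbouring C5 you cross again to C4 of a furan ring, whose oxygen sits on one side of C4 and whose C1 sits on the other. No bond forms or breaks here, and the start and the end are drawn alike. What happens at C6-C8, then? The motion is the passage of two linked aromatic rings through one plane. Next to the axis, C2 bears a trifluoromethyl group, C11 bears a hydrogen, C5 bears an aryl ring and C9 bears a hydrogen. In the flat form C2 lines up with C9, and C11 with C5. OrbMol v2 (a neural network potential) supplied the energies and coordinates.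

The forecaster saw only the drawing and began with the flanks of the bond, where the trifluoromethyl group on C2 and the furan ring on C5 were the large occupants and C11 and C9 held only hydrogens. Those large groups, the forecaster reasoned, pushed the rings far out of a common plane at the start, with the furan leaning away and a weak stacking contact to the benzene ring giving some relief from a fully perpendicular arrangement. The flat form in question looked like the easier passage, as the large groups never met each other; instead the trifluoromethyl group pressed against H9 while H11 pressed against the furan. The trifluoromethyl group had little room to escape, the forecaster thought, though a fluorine could stagger and the bonds at C2 and C8 could splay outward. The furan could turn to present its face to H11, which eased that side considerably. Overlap between the rings in the flat form seemed to repay only a little. Most of the barrier, the forecaster concluded, came from the trifluoromethyl group pressing on hydrogen, together with bending in the plane.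

Now hold that forecast against the results, and follow the path from the starting form through the top of the barrier to the final form, watching the rings first and the contacts afterwards. How far do the rings turn? The twist of one ring against the other goes from about 90° in the starting form to 5° at the top of the barrier and to about 80° in the final form. For the twist at the start the forecast was 70°, about 20° too narrow. At the top of the barrier the torsion C2-C6-C8-C5 comes to 174°. C6-C8 passes from 1.49 Å through 1.50 Å at the top of the barrier to 1.49 Å. The angle C6-C8-C5 moves from 125° through 125° at the top of the barrier to 124°. Where do the atoms meet? Where C2 passes C9, F3···H9 closes to 2.04 Å at the top of the barrier. Where C11 passes C5, H11···C4 closes to 2.12 Å at the top of the barrier. The group joined through C5-C4 turns as well. The potential imitates ωB97M-V/def2-TZVPD. What does the passage cost you? Gas-phase electronic energy is meant, measured from the first minimum. You face a climb of 20.7 kcal/mol to the saddle point. The barrier belongs to a single initial conformer. On the barrier the forecaster named 17.0 kcal/mol, which is 3.7 kcal/mol too low. The step ends 1.5 kcal/mol above its start, which leaves a return barrier of 19.2 kcal/mol. The passage with C2 facing C5 was not computed.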